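Let us take this one slowly, and begin with what the drawing alone tells you. One partner is carbon monoxide, `[C-:9]#[O+:3]`, drawn with a formal negative charge on C9 and a formal positive charge on O3. The other is `[H]/N=[CH:8]\[O:2]C`. Look at C8 in it: it carries one hydrogen, a double bond to a nitrogen that bears a hydrogen of its own, and a single bond to O2. O2 in turn carries a methyl group. The product is `[H]/N=[CH:8]\[C:9](=[O:3])[O:2]C`.

What has happened between the two drawings? C9 now stands between C8 and O2. So C9-C8 forms, C9-O2 forms, and C8-O2 breaks. O3 stays on C9 and ends up as the carbonyl oxygen of a methyl ester. The imine nitrogen, its hydrogen and the methyl group are bonded in the product as they were in the reactant.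

Which atoms have to meet at the saddle point? C9, C8 and O2 make a ring of three atoms there, and O3 hangs outside that ring on C9.

That leaves you with the questions the drawing cannot settle. Where along the path does the transition state lie? How high is it? And do the two new bonds to C9 change at once, or one after the other?

Two conventions before any number. On bonds: bond orders are Wiberg bond orders in the IAO basis. On energies: what follows is electronic energy at B3LYP-D3(BJ)/def2-SVP in the gas phase wherever nothing else is named, with each barrier counted from the complex of the two partners.

Now walk the path from the reactant end and stop at the top. What do you want to look at there? The three sides of the small ring: how close C9 has come to C8, how close to O2, and how long the old link between C8 and O2 has become. In the calculation, at 50% of the stretch of the path in which the bonds change the electronic energy at B3LYP-D3(BJ)/def2-SVP in the gas phase is 60.7 kcal/mol above the complex of the two partners, with C9-C8 at 1.59 Å (bond order 0.79), C9-O2 at 1.91 Å (0.38), C8-O2 at 1.74 Å (0.47). That stop is the summit itself, for the computed profile has a barrier of 60.7 kcal/mol in electronic energy above the complex of the two partners at B3LYP-D3(BJ)/def2-SVP in the gas phase. Does a second method give another height on the same geometries? It does, and the single-point energy comes out as a barrier of 67.8 kcal/mol in electronic energy above the complex of the two partners at ωB97M-V/def2-TZVP//B3LYP-D3(BJ)/def2-SVP in the gas phase.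

Next, the question of sequence for the two bonds that C9 makes. You have the bond orders at the top in front of you; for the path as a whole, along the path C9-C8 changes before C9-O2. And what of the old bond against the new bond to oxygen? Here too the calculation gives a sequence: along the path C8-O2 changes before C9-O2.

Carry on now toward the product end. What is left to watch? Keep your eye on O2, on its distance to C9 and its distance to C8, and on the energy that still separates the system from the starting complex. Close to the end of the stretch, at 97% of the stretch of the path in which the bonds change the electronic energy at B3LYP-D3(BJ)/def2-SVP in the gas phase is 11.8 kcal/mol above the complex of the two partners, with C9-C8 at 1.49 Å (bond order 0.94), C9-O2 at 1.40 Å (0.95), C8-O2 at 2.17 Å (0.06).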